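Look at this reaction with me: `c12[n:3]cccc2c(Br)ccc1CNCC1(S(=O)(=O)C)CC1.c1cc(ccc1F)[CH2:8][Br:7]>>C1(CNCc2ccc(Br)c3ccc[n+:3](c23)[CH2:8]c2ccc(F)cc2)(CC1)S(=O)(C)=O.[Br-:7]`. Two bonds concern you here: N3-C8 forms and C8-Br7 breaks. The change drawn is a displacement of halide from an alkyl halide by the ring nitrogen of a pyridine-type ring.

What surrounds these atoms? N3 is the ring nitrogen of a fused pair of six-membered rings, and it bears no hydrogen. C8 is a methylene carbon that holds Br7 and a fluorinated benzene ring. One ring neighbour of N3 is a fusion carbon, and the next carbon along, in the other ring, carries the side chain with its secondary amine, its cyclopropane ring and its methylsulfonyl group. In the product, N3 carries a positive formal charge and Br7 stands alone as bromide.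

That leaves you three questions. What do the two reacting bonds measure at the transition state? Which partner gives up charge? And how high is the barrier?

Take the two reference lengths from the calculation: you have C8-Br7 of length 1.97 Å at the reactant end of the path, and N3-C8 measuring 1.50 Å at the product end of the path. And at the saddle point? The computed structure shows an N3-C8 distance of 1.99 Å and C8-Br7 at 2.68 Å at the saddle.

Now the bond orders: Wiberg bond orders and charges are those of GFN2-xTB. How far has each bond changed in that structure? You find N3-C8 with a bond order of 0.38 in the transition structure beside C8-Br7 with a bond order of 0.39.

Which partner gives up charge? The substrate has given up charge at the saddle point, and the fluorobenzyl bromide has taken up charge at the transition state.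

Finally, how high does the barrier lie? Behind both geometries and energies stands OrbMol v2, which is a neural network potential. For this step, counting starts at the separated molecules, in gas-phase electronic energy, where nothing else is named. The calculation comes out with a barrier of 25.4 kcal/mol. The path began from one initial conformer. The potential was fitted to ωB97M-V with def2-TZVPD.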